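`CC(C)(C)[N+:9](=[CH2:8])[O-:1].N#CC[CH:5]=[CH2:4]`

On the board, N9 carries a tertiary butyl group, the oxygen O1 and the methylene end C8, while the alkene has a cyanomethyl group on C5 and a bare terminal carbon C4: `CC(C)(C)[N+:9](=[CH2:8])[O-:1].N#CC[CH:5]=[CH2:4]>>CC(C)(C)[N:9]1[CH2:8][CH2:4][C@H:5](CC#N)[O:1]1`.

The step drawn here, read from left to right, is a 1,3-dipolar cycloaddition of a nitrone to an alkene.

Reading the drawing, we see that two bonds must form, C8-C4 and O1-C5, and that the product contains a five-membered ring. C8-N9 and C4-C5 each drop to a single bond.

What would we look for from the structures alone? The forecaster judged the alkene essentially unactivated, with the cyano group one methylene removed from the double bond. It expected the barrier of a nitrone meeting such an alkene. The forecaster reasoned that two new sigma bonds would replace a carbon-carbon pi bond and the nitrone pi system. It expected the lost nitrone delocalisation and the weak nitrogen-oxygen linkage to temper the gain. It expected a clearly exothermic reaction in electronic energy.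

So how high is the climb? First we fix our terms: the level is ωB97M-V/def2-TZVP//B3LYP-D3(BJ)/def2-SVP in the gas phase, the energies are given in electronic energy and a barrier is counted from the separated molecules, unless something else is named. The path computed for this step runs through the endo saddle point, though the exo one is lower in energy. The calculation gives a 13.9 kcal/mol barrier in electronic energy above the separated molecules at ωB97M-V/def2-TZVP//B3LYP-D3(BJ)/def2-SVP in the gas phase.

The blind forecast of 17.5 kcal/mol for the barrier in electronic energy above the separated molecules at ωB97M-V/def2-TZVP//B3LYP-D3(BJ)/def2-SVP in the gas phase proved 3.6 kcal/mol too high.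

Now we walk through the kinds of energy at this same saddle point. Next in line stands a 15.6 kcal/mol barrier in electronic energy with zero-point energy above the separated molecules at ωB97M-V/def2-TZVP//B3LYP-D3(BJ)/def2-SVP in the gas phase.

The enthalpy of activation is the heat content of the transition state minus that of the reactants, with thermal motion and the pressure-volume term included. For this step we write down a 14.8 kcal/mol barrier in enthalpy above the separated molecules at ωB97M-V/def2-TZVP//B3LYP-D3(BJ)/def2-SVP in the gas phase.

Free energy brings us to a 28.8 kcal/mol barrier in free energy (harmonic, 1 atm) above the separated molecules at ωB97M-V/def2-TZVP//B3LYP-D3(BJ)/def2-SVP in the gas phase. Treating the low modes after Grimme, we reach a 29.3 kcal/mol barrier in free energy (low modes after Grimme, 1 atm) above the separated molecules at ωB97M-V/def2-TZVP//B3LYP-D3(BJ)/def2-SVP in the gas phase. Changing the standard state, we arrive at a 27.4 kcal/mol barrier in free energy (low modes after Grimme, 1 M) above the separated molecules at ωB97M-V/def2-TZVP//B3LYP-D3(BJ)/def2-SVP in the gas phase.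

So far each count has started from the separated molecules. The two molecules also form a complex at the reactant end of the path, and that minimum is a starting point of its own. Taking it as our zero, we read a 22.5 kcal/mol barrier in electronic energy above the complex of the two partners at ωB97M-V/def2-TZVP//B3LYP-D3(BJ)/def2-SVP in the gas phase. The same zero carries a 24.9 kcal/mol barrier in free energy (low modes after Grimme, 1 M) above the complex of the two partners at ωB97M-V/def2-TZVP//B3LYP-D3(BJ)/def2-SVP in the gas phase.

Now we turn to the spacing of the two zeros themselves.

Counted from the complex of the two partners the barrier in electronic energy at B3LYP-D3(BJ)/def2-SVP in the gas phase is 11.0 kcal/mol higher than counted from the separated molecules. The depth of the complex is no sharp number here: in a double-zeta basis close partners borrow each other's basis functions, and that lowers both the complex and the transition state by a few kcal/mol against the separated molecules.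

Where does the step lead? The calculation has a -35.6 kcal/mol reaction energy in electronic energy between the separate, relaxed molecules of the two sides at ωB97M-V/def2-TZVP//B3LYP-D3(BJ)/def2-SVP in the gas phase.

The blind forecast of -24.0 kcal/mol for the reaction energy in electronic energy between the separate, relaxed molecules of the two sides at ωB97M-V/def2-TZVP//B3LYP-D3(BJ)/def2-SVP in the gas phase proved 11.6 kcal/mol too high.

The path shows a -26.2 kcal/mol reaction energy in electronic energy between the minima at the two ends of the path at ωB97M-V/def2-TZVP//B3LYP-D3(BJ)/def2-SVP in the gas phase.

We also note a -20.5 kcal/mol reaction energy in electronic energy between the minima at the two ends of the path at B3LYP-D3(BJ)/def2-SVP in the gas phase.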